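How far apart do two kinds of calculation put the barrier of this step, and what should I allow for on a next step of its kind?

Let us read the drawing of the step, `N[CH:9]=[CH2:3].C=N[C:4](=[CH2:6])[CH3:1]>>C=N[C:4]([CH2:6][CH:9](N)[CH3:3])=[CH2:1]`: an amino group sits on C9, and the nitrogen of an imine sits on C4. The steps classed with this one are steps that start from two molecules, taken from a public data set and computed anew; they share one pattern of bonds with it: a carbon-carbon bond forms, a carbon-hydrogen bond forms, a carbon-hydrogen bond breaks, a carbon-carbon single bond becomes a double bond and two carbon-carbon double bonds become single bonds. The sorting looks at the changing bonds and at which of them share an atom, at nothing beyond in the molecules; the members hold up to 10 non-hydrogen atoms.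

The molecule `[CH2:3]=[CH:9]N` is an alkene with two carbons: C9 carries the amino group and one hydrogen, and C3 is a methylene end. The other molecule, `C=N[C:4](=[CH2:6])[CH3:1]`, has three substituents on C4: the imine nitrogen, which is double-bonded to a methylene carbon; C6, a methylene end held by a double bond; and C1, a methyl carbon that carries H1. Two bonds form in this step. C9-C6 forms and joins the two molecules. C3-H1 forms at the methylene end of the alkene, and C1-H1 breaks at the methyl carbon. C4-C1 rises to a double bond, while C6-C4 and C9-C3 each drop to a single bond. At the saddle point the reacting atoms C1, C4, C6, C9, C3 and H1 form a ring of six atoms. The product `C=N[C:4](=[CH2:1])[CH2:6][CH:9]([CH3:3])N` has a new methylene link, C6, between C4 and C9; C9 now bears the amino group and a methyl carbon, C3, and C4 bears the imine nitrogen and a methylene end, C1.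

Gas phase, electronic energies, barriers from the separated molecules; the geometries come from B3LYP-D3(BJ)/def2-SVP. The barrier of this step: 38.5 kcal/mol at M06-2X/def2-TZVP; 39.7 kcal/mol at ωB97M-V/def2-TZVP; the move, +1.2 kcal/mol. Eight of ten of the 41 steps of its class computed alike show a move between +0.5 kcal/mol and +1.5 kcal/mol, with a median of +1.1 kcal/mol: this step lies inside that span. The barrier at ωB97M-V/def2-TZVP of a next step computed alike is estimated by its barrier at M06-2X/def2-TZVP with the class's median added, give or take 0.6 kcal/mol: eight of ten or more of the counted steps lay inside. Left as it stands, this step's 38.5 kcal/mol at M06-2X/def2-TZVP lies 1.2 kcal/mol from its barrier at ωB97M-V/def2-TZVP; the sum with the median, 39.6 kcal/mol, is 0.1 kcal/mol off, within the allowance. The 41 steps counted include this step.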